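The reactant `CC(C)[NH:3][CH:8]=O` is a formamide: N3 carries the hydrogen H3 and an isopropyl group, attached through its central carbon, which bears two methyl groups and one hydrogen, while C8 carries a doubly bonded oxygen and the hydrogen H8; a single bond joins N3 to C8. The step as drawn is `CC(C)[NH:3][CH:8]=O>>CC(C)[N:3]=[C:8]=O.[H][H]`. This step is classed by the bonds that change in it: a hydrogen-hydrogen bond forms, a carbon-hydrogen bond breaks, a hydrogen-nitrogen bond breaks and a carbon-nitrogen single bond becomes a double bond; the other members are steps that start from one molecule, taken from two public data sets and computed anew, that share this pattern. The sorting looks at the changing bonds and at which of them share an atom, at nothing beyond in the molecule; the members hold up to 8 non-hydrogen atoms. H3 and H8 stand on neighbouring atoms, one on nitrogen and one on carbon, and share no bond in the reactant. The N3-H3 bond breaks and the C8-H8 bond breaks in the same step, and the new H3-H8 bond forms between the two hydrogens, which make up the second product, `[H][H]`. At the saddle point the reacting atoms N3, H3, H8 and C8 form a ring of four atoms. What is new in the product `CC(C)[N:3]=[C:8]=O`, an isocyanate, is the double bond N3-C8 next to the double bond from C8 to oxygen: N3 now bears the isopropyl group and no hydrogen, and C8 bears nitrogen and oxygen and no hydrogen. B3LYP-D3(BJ)/def2-SVP, gas phase, for energies, geometries and harmonic frequencies alike; in this class one molecule passes through the saddle point, and both barriers count from the minimum at the reactant end of the path. No vibration is ever at rest; what all of them keep at absolute zero is the zero-point energy, and its change enters the barrier. In electronic energy the barrier is 81.7 kcal/mol, with zero-point energy 74.9 kcal/mol: this step's correction comes to -6.8 kcal/mol. 50 of this class's steps give a median correction of -6.8 kcal/mol; their middle four fifths span -8.1 kcal/mol to -6.3 kcal/mol; the step told here lies inside that range. For a further step of the class: its electronic barrier less 6.8 kcal/mol, margin 1.3 kcal/mol: enough in at least four of five counted steps. On this step the rule predicts 74.9 kcal/mol, the calculation finds 74.9 kcal/mol, 0.0 kcal/mol away, inside the margin.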